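`C[C:1](=[O:8])[CH:10]=[C:5]=[O:4].c1csc([C:6]#[CH:3])c1>>C[c:1]1[o:8][cH:3][c:6](-c2cccs2)[c:5](=[O:4])[cH:10]1`

`C[C:1](=[O:8])[CH:10]=[C:5]=[O:4].FC(F)(F)[C:6]#[CH:3]>>C[c:1]1[o:8][cH:3][c:6](C(F)(F)F)[c:5](=[O:4])[cH:10]1`

The pair shown is made of two reactions of a single class: from left to right as drawn, a [4+2] cycloaddition of an alpha-oxoketene with an alkyne to a 4H-pyran-4-one each time.

Single change between the two: the group on C6, a 2-thienyl group in the 2-thienyl member and a trifluoromethyl group in the trifluoromethyl member. Left-hand side of each: two separate molecules, the alpha-oxoketene, identical in both members, and the alkyne. In the alpha-oxoketene, C1 carries O8 and is bonded to C10, and C10 is bonded to the ketene carbon C5, which carries O4. The alkyne is C3-C6, with hydrogen on C3. Right-hand side of each: one molecule with a six-membered ring. Two bonds form, the same pair in both members: O8-C3 and C5-C6. They close the ring, whose atoms in sequence are O8, C3, C6, C5, C10 and C1. No bond breaks. O8-C1 drops to a single bond, C10-C5 drops to a single bond, C1-C10 rises to a double bond, and C3-C6 is triple on the left and double on the right. The changed group sits directly on C6, an atom whose bonds change, on both sides: on the left on an alkyne carbon, on the right on a ring carbon between C3 and C5.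

The four reaction energies are electronic energies, computed for the gas phase; the structures of reactants and products were optimised once, at B3LYP-D3(BJ)/def2-SVP, and both levels use them; reaction energies are ranked with their signs, the more negative being the lower, and not ranked at 1.0 kcal/mol or less apart; one definition serves both members: right-hand side less left-hand side, taken between the separate, relaxed molecules of the two sides.

At M06-2X/def2-TZVP the 2-thienyl member shows a reaction energy of -56.0 kcal/mol, the trifluoromethyl member one of -62.4 kcal/mol: the trifluoromethyl member is lower in reaction energy by 6.4 kcal/mol.

The 2-thienyl member has a reaction energy of -55.7 kcal/mol at ωB97M-V/def2-TZVP, the trifluoromethyl member one of -61.8 kcal/mol; the two differ by 6.1 kcal/mol, with the trifluoromethyl member the lower.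

Run the trifluoromethyl member's reaction forwards and the 2-thienyl member's backwards, on paper: the energy of that exchange is the trifluoromethyl member's reaction energy less the 2-thienyl member's.

From M06-2X/def2-TZVP to ωB97M-V/def2-TZVP, +0.3 kcal/mol is the shift of the 2-thienyl member's reaction energy and +0.6 kcal/mol that of the trifluoromethyl member's; the difference was -6.4 kcal/mol and becomes -6.1 kcal/mol: a change of 0.3 kcal/mol.

From 229 reactions of this class 333 pairs were formed and counted: the median shift of a reaction energy is 0.5 kcal/mol in size, the median change of a difference 0.3 kcal/mol; eight in ten differences change by 0.6 kcal/mol or less; 214 pairs can be ranked at M06-2X/def2-TZVP, and at ωB97M-V/def2-TZVP the ranking is unchanged in 202, reversed in none and lost, as too close, in 12; this pair was itself counted.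

If the pair is a new one of this class, no correction is applied: the difference at M06-2X/def2-TZVP is taken over at ωB97M-V/def2-TZVP, and eight times out of ten that misses by 0.6 kcal/mol or less; in 202 of the 214 ranked pairs the lower member stays the same; the 0.3 kcal/mol of a difference compares with 0.5 kcal/mol for a reaction energy on its own: larger, though not double; the accuracy of either level is not what these counts test.

This pair: a change of 0.3 kcal/mol in the difference, within the 0.6 kcal/mol that covers eight pairs in ten; the ranking is the same both times: the trifluoromethyl member lies lower at M06-2X/def2-TZVP and at ωB97M-V/def2-TZVP.

How often such an estimate holds was counted on some computed cases of the class; for further cases it may hold less often.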